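In `C[C:6](/[CH:8]=[N:9]/c1cccc(C(F)(F)F)c1)=[N+:2]=[N-:5]>>C[c:6]1[cH:8][n:9](-c2cccc(C(F)(F)F)c2)[n:5][n:2]1` the bond to be made is N9-N5; no bond breaks as drawn, and among the bonds that are rewritten stand C8-C6, N9-C8 and N2-N5. The step drawn here, read from left to right, is a ring closure of an alpha-diazoimine to a 1,2,3-triazole. The open reactant carries its diazo group on C6: C6 is doubly bonded to N2, and N2 is doubly bonded to the terminal N5, with a formal positive charge on N2 and a formal negative charge on N5. C6 also bears a methyl group and is singly bonded to C8. C8 carries one hydrogen and is doubly bonded to the imine nitrogen N9, and N9 bears a phenyl ring with a trifluoromethyl group meta to the point of attachment. The atoms N5, N2, C6, C8 and N9 make up an open chain with N5 and N9 at its ends, so the new bond between those ends closes a five-membered ring. In a Kekulé drawing of the product, C8-C6 rises to a double bond, N9-C8 and C6-N2 drop to single bonds, and N2-N5 is now a ring bond. The formal charges are gone from the product: N5 is bonded to N2 and N9, while N9 is bonded to N5, C8 and the substituted phenyl ring. Geometries from B3LYP-D3(BJ)/def2-SVP; on them electronic energies in the gas phase, barriers from the minimum at the reactant end of the path. Between B3LYP-D3(BJ)/def2-SVP and ωB97M-V/def2-TZVP this step's barrier moves by +2.2 kcal/mol: from 6.9 kcal/mol to 9.1 kcal/mol. Of its class 35 steps are computed alike: for them that move has a median of +2.3 kcal/mol, and eight of ten lie between +2.1 kcal/mol and +2.3 kcal/mol: this step lies inside that span. An estimate for a next step of the class computed alike: its barrier at B3LYP-D3(BJ)/def2-SVP and the class's median on top, 0.2 kcal/mol either way, for the barrier at ωB97M-V/def2-TZVP; eight of ten or more of the counted steps bear that out. Left as it stands, this step's 6.9 kcal/mol at B3LYP-D3(BJ)/def2-SVP lies 2.2 kcal/mol from its barrier at ωB97M-V/def2-TZVP; the sum with the median, 9.2 kcal/mol, is 0.1 kcal/mol off, within the allowance. This step is one of the 35 steps counted.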